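On the left of `n1c(N2CCN(CC2)S(=O)(=O)N(C)C)nc[c:5](c1)[O-:4].[CH3:7][Cl:9]>>CN(C)S(=O)(=O)N1CCN(c2nc[c:5]([O:4][CH3:7])cn2)CC1.[Cl-:9]`, O4 carries the formal negative charge and is bonded to C5, a ring carbon whose two ring neighbours each bear one hydrogen. In the other reactant, C7 is a methyl carbon bonded to Cl9.

The ring of the substrate holds six atoms, two of them nitrogen. The carbon between those two nitrogens bears a second six-membered ring, and the other nitrogen of that second ring bears the sulfonyl group with its dimethylamino group.

Between the two sides of the drawing, O4-C7 forms and C7-Cl9 breaks. Cl9 appears as chloride. As drawn, the step is an SN2 attack on an alkyl halide by an aryloxide.

How high is the saddle point between these two sides? Is its height one number, or does it depend on what is quoted?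

The convention comes with the first number: the measure is gas-phase electronic energy, from the separated molecules, unless noted. The origin of structures and energies is a neural network potential, OrbMol v2. The calculation gives this step a barrier of 7.7 kcal/mol in electronic energy above the separate molecules. The barrier comes from one initial conformer.

What becomes of that number when the bare electronic energy gives way to free energy? In the treatment of low modes after Grimme, each vibration's entropy lies between that of a harmonic oscillator and that of a free rotor, the softer vibration standing closer to the rotor, while zero-point energy and enthalpy stay harmonic. On the scale of free energy (298 K, 1 atm, low modes treated after Grimme), the barrier from the isolated molecules stands 11.1 kcal/mol above its value in electronic energy. The computed step then has a barrier of 18.8 kcal/mol in free energy above the separate molecules.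

One question remains: from where is the count made? Two partners offer two zeros. Counted the other way, the computed step has a barrier of 16.5 kcal/mol in electronic energy above the two partners' complex. Counting from the partners' complex instead of the isolated molecules puts 8.8 kcal/mol on the electronic barrier. In free energy the same saddle point has a barrier of 18.3 kcal/mol in free energy above the two partners' complex. The potential aims to copy ωB97M-V in def2-TZVPD.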